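The step as drawn is `n1c(/[CH:3]=[CH:9]/C(O)=O)cnn1-c1cc(Cl)ccc1.C1[CH:5]=[CH:2][CH:6]=[CH:1]1.C(F)(F)(c1cc(NC(=S)Nc2cc(C(F)(F)F)cc(C(F)(F)F)c2)cc(c1)C(F)(F)F)F>>[CH:2]1[C@@H:5]2[C@@H:3](c3cnn(n3)-c3cc(ccc3)Cl)[C@@H:9]([C@@H:1](C2)[CH:6]=1)C(O)=O.FC(F)(F)c1cc(NC(=S)Nc2cc(cc(c2)C(F)(F)F)C(F)(F)F)cc(C(F)(F)F)c1`.

C9 carries the carboxylic acid group, and C3 carries a triazole ring. That ring has five members, two carbons and three nitrogens, and its middle nitrogen bears a chlorophenyl group. In the cyclopentadiene, C5 and C1 are each bonded to the methylene group of the ring, while C2 and C6 lie between them. The diaryl thiourea stands on both sides of the arrow as the same structure. Each of its nitrogens bears an aryl ring with two trifluoromethyl groups.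

In kind, the step is a Diels-Alder reaction of an unsaturated carbonyl compound with a thiourea beside it.

Which bonds have to change? C3-C5 forms and C9-C1 forms, joining the substrate to the cyclopentadiene. C9-C3 turns into a single bond. C5-C2 and C6-C1 each drop to a single bond, and C2-C6 rises to a double bond. In the product, the methylene group bridges C5 and C1. The origin of the geometries and energies is the neural network potential OrbMol v2. The potential stands in for ωB97M-V with def2-TZVPD. Energies and geometries both include a correction from a small network taught on like steps at the potential's target DFT level.

At the saddle point, which new contact is the shorter, the one at C3 or the one at C9? C3-C5 at the transition state, 2.12 Å, is shorter than C9-C1, 2.29 Å. The product, set beside this picture, has C3-C5 at 1.57 Å in the path's last minimum and a C9-C1 distance of 1.57 Å at the path's product end.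

How much bonding do these contacts carry at the transition state? Here, Wiberg bond orders come from GFN2-xTB. The transition state has C3-C5 with a bond order of 0.37 at the saddle point and C9-C1 with a bond order of 0.26.

What of the bonds drawn as double or single in the reactants? The alkene of the substrate appears as C9-C3 with a bond order of 1.39 at the saddle. The ring of the cyclopentadiene has C5-C2 with a bond order of 1.43, C2-C6 with a bond order of 1.41 and C6-C1 with a bond order of 1.48.

How high is the barrier? For the energies, values are gas-phase electronic energy, counted from the starting minimum; at the reactant end the molecules form one complex. The computation shows a barrier of 16.6 kcal/mol. One arrangement and conformer of the partners was followed, and a lower one may exist.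

Where does the step end? The product side comes with a -21.8 kcal/mol reaction energy, from the first minimum to the last, with the products still together as one complex. The drawing leaves out a hydrogen bond from a hydrogen on nitrogen of the diaryl thiourea to a carbonyl oxygen, present at all three points. The carbonyl group on the alkene lies under the diene (endo), and the other approach is not told here.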